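Start with the drawing: `CC[C:1]([C+](C(F)(F)F)[CH:8]=[CH2:3])=[CH2:4]>>CC[C:1]1=C(C(F)(F)F)[CH+:8][CH2:3][CH2:4]1`. C1 carries the ethyl group and C4 is a bare methylene end. C8 is a vinyl carbon with one hydrogen, and C3 is the methylene end beyond it. Between C1 and C8 sits the central carbon, which holds the trifluoromethyl group and the formal positive charge. C3-C4 forms, a new bond between the two methylene ends. C3-C8 drops to a single bond, and C1-C4 drops to a single bond as well. The central carbon ends up double-bonded to C1, and the formal positive charge is drawn on C8. The product is a five-membered ring, with the ethyl and trifluoromethyl groups still in place.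

As drawn, from left to right, this step is a 4 pi electrocyclic ring closure of a pentadienyl cation.

How high is the climb between these two structures? Which number deserves the name barrier, when one saddle point can be quoted in several kinds of energy and at several levels? And where does the product lie?

For the numbers, what follows is electronic energy at ωB97M-V/def2-TZVP on geometries from B3LYP-D3(BJ)/def2-SVP in the gas phase wherever nothing else is named, with each barrier counted from the reactant at its lowest located minimum. The step has a barrier in electronic energy above the reactant at its lowest located minimum at ωB97M-V/def2-TZVP//B3LYP-D3(BJ)/def2-SVP in the gas phase that comes to 0.4 kcal/mol. Next on the ladder comes a barrier in electronic energy with zero-point energy above the reactant at its lowest located minimum at ωB97M-V/def2-TZVP//B3LYP-D3(BJ)/def2-SVP in the gas phase that comes to 0.0 kcal/mol. Enthalpy gives a barrier in enthalpy above the reactant at its lowest located minimum at ωB97M-V/def2-TZVP//B3LYP-D3(BJ)/def2-SVP in the gas phase that comes to -0.5 kcal/mol. Free energy comes next, with a barrier in free energy (harmonic, 1 atm) above the reactant at its lowest located minimum at ωB97M-V/def2-TZVP//B3LYP-D3(BJ)/def2-SVP in the gas phase that comes to 0.4 kcal/mol. Treating the low modes gives a barrier in free energy (low modes after Grimme, 1 atm) above the reactant at its lowest located minimum at ωB97M-V/def2-TZVP//B3LYP-D3(BJ)/def2-SVP in the gas phase that comes to 0.4 kcal/mol.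

The standard state of a free energy for a dissolved species is the reference concentration at which that species is counted. Switching the standard state gives a barrier in free energy (harmonic, 1 M) above the reactant at its lowest located minimum at ωB97M-V/def2-TZVP//B3LYP-D3(BJ)/def2-SVP in the gas phase that comes to 0.4 kcal/mol. With the low modes treated as well, the step shows a barrier in free energy (low modes after Grimme, 1 M) above the reactant at its lowest located minimum at ωB97M-V/def2-TZVP//B3LYP-D3(BJ)/def2-SVP in the gas phase that comes to 0.4 kcal/mol.

The same kinds of energy can also be read as shifts. Taking them one at a time, going from electronic energy to electronic energy with zero-point energy at B3LYP-D3(BJ)/def2-SVP in the gas phase moves the barrier, counted from the reactant at its lowest located minimum, by 0.4 kcal/mol, which counts as about the same. Likewise, going from electronic energy to enthalpy at B3LYP-D3(BJ)/def2-SVP in the gas phase moves the barrier, counted from the reactant at its lowest located minimum, by 0.9 kcal/mol, which counts as about the same. For the standard state just described, going from electronic energy to free energy (harmonic, 1 M) at B3LYP-D3(BJ)/def2-SVP in the gas phase moves the barrier, counted from the reactant at its lowest located minimum, by 0.0 kcal/mol, which counts as about the same.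

Now hold the geometries fixed and change only the functional and basis set. On the geometries optimised at B3LYP-D3(BJ)/def2-SVP, the saddle point's and those of the minima on both sides, the barrier in electronic energy above the reactant at its lowest located minimum in the gas phase comes to 1.1 kcal/mol at B3LYP-D3(BJ)/def2-SVP, 1.4 kcal/mol at M06-2X/6-311+G(d,p), 0.1 kcal/mol at PBE0-D3(BJ)/def2-SVP, -0.3 kcal/mol at PBE0-D3(BJ)/def2-TZVP and 0.4 kcal/mol at ωB97M-V/def2-TZVP. Starting from the level of the geometries, in electronic energy in the gas phase, the change from B3LYP-D3(BJ)/def2-SVP to M06-2X/6-311+G(d,p)//B3LYP-D3(BJ)/def2-SVP moves the barrier, counted from the reactant at its lowest located minimum, by 0.3 kcal/mol, which counts as about the same. In the same way, in electronic energy in the gas phase, the change from B3LYP-D3(BJ)/def2-SVP to PBE0-D3(BJ)/def2-TZVP//B3LYP-D3(BJ)/def2-SVP lowers the barrier, counted from the reactant at its lowest located minimum, by 1.4 kcal/mol.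

That leaves the product. The calculation finds a -40.2 kcal/mol reaction energy in electronic energy between the minima at the two ends of the path at ωB97M-V/def2-TZVP//B3LYP-D3(BJ)/def2-SVP in the gas phase. It also shows a -36.4 kcal/mol reaction energy in electronic energy between the minima at the two ends of the path at B3LYP-D3(BJ)/def2-SVP in the gas phase.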